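`F[C:3]F.C[C:8](C)=[CH:6]c1ccoc1`

We change one thing on the board, the group on C6: a 3-furyl group in `C[C:8](C)=[CH:6]c1ccoc1`, a trifluoroacetyl group in `C[C:8](C)=[CH:6]C(=O)C(F)(F)F`. Everything else stays as drawn, with two methyl groups on C8 and a hydrogen on C6, and both alkenes meet the same molecule, `F[C:3]F`, with its carbon C3 between two fluorines. Let us write the two steps out in full: `F[C:3]F.C[C:8](C)=[CH:6]c1ccoc1>>C[C:8]1(C)[C:3](F)(F)[C@H:6]1c1ccoc1` for the 3-furyl member and `F[C:3]F.C[C:8](C)=[CH:6]C(=O)C(F)(F)F>>C[C:8]1(C)[C:3](F)(F)[C@@H:6]1C(=O)C(F)(F)F` for the trifluoroacetyl member. Two bonds form, C3-C8 and C3-C6, and C8-C6 drops to a single bond. Each product holds a three-membered ring. The varied group, then, sits directly on an atom that gains a bond, and C8, the other carbon that C3 must reach, lies next to it.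

What does swapping this group do to the barrier? When we reach the transition state, what has happened at C6, the carbon that bears the group, and what at C8, one atom away? And where does the charge sit on the three reacting carbons?

We need a convention for the energies: energies are given in electronic energy at ωB97M-V/def2-TZVP//B3LYP-D3(BJ)/def2-SVP in the gas phase, unless something else is named, and a barrier is counted from the separated molecules. In the calculation, from the 3-furyl member to the trifluoroacetyl member the barrier in electronic energy above the separated molecules at ωB97M-V/def2-TZVP//B3LYP-D3(BJ)/def2-SVP in the gas phase goes up by 1.6 kcal/mol, from 6.6 kcal/mol to 8.2 kcal/mol. For a second look at the same pair, the barrier in electronic energy above the separated molecules at B3LYP-D3(BJ)/def2-SVP in the gas phase for the 3-furyl member, -1.0 kcal/mol, is lower than that for the trifluoroacetyl member, 1.2 kcal/mol.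

Now the two transition states, side by side. For the trifluoroacetyl member the shape is s-cis, with the oxygen of the carbonyl group on the same side of its bond to C6 as the double bond C8-C6. The bond orders are of Wiberg's kind, in the IAO basis and the charges are IAO charges, at B3LYP-D3(BJ)/def2-SVP. Along the path, the transition state is early in both members. We begin at the carbon that carries the group, and the bond to ask about is C3-C6. At this bond, the share of its change in bond order that C3-C6 has made at the transition state of the 3-furyl member, 28%, and that at the transition state of the trifluoroacetyl member, 28%, are about the same. Now we move to C3-C8, the bond at the carbon with the two methyl groups. The share of its change in bond order that C3-C8 has made at the transition state of the trifluoroacetyl member, 37%, is smaller than that at the transition state of the 3-furyl member, 43%.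

Where does each step end? For the finished rings, the reaction energy in electronic energy between the separate, relaxed molecules of the two sides at ωB97M-V/def2-TZVP//B3LYP-D3(BJ)/def2-SVP in the gas phase for the trifluoroacetyl member, -45.9 kcal/mol, is higher than that for the 3-furyl member, -49.5 kcal/mol.

Back to the transition states and their charges. At C6, the carbon with the group, the charge on C6 at the transition state of the trifluoroacetyl member, -0.23 e, is more negative than that at the transition state of the 3-furyl member, -0.13 e. At C3, the carbon with the two fluorines, the charge on C3 at the transition state of the trifluoroacetyl member, 0.37 e, is more positive than that at the transition state of the 3-furyl member, 0.29 e. That leaves C8. The charge on C8 at the transition state of the trifluoroacetyl member, 0.14 e, is more positive than that at the transition state of the 3-furyl member, 0.07 e. Does the charge on C8 go along with the barrier here? In this pair the lower barrier in electronic energy above the separated molecules at ωB97M-V/def2-TZVP//B3LYP-D3(BJ)/def2-SVP in the gas phase goes with the less positive charge on C8 at the transition state.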